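The six-membered ring of `C[c:7]1[n:3][cH:6][cH:1][n:10][n:8]1` holds three nitrogens and one methyl group. The ring carbon C7 carries that methyl group and sits between the ring nitrogens N3 and N8, while C1 carries a hydrogen and sits between N10 and C6. The partner `[CH2:9]=[CH2:4]` has two methylene ends, C9 and C4, and no substituent. The reaction as drawn, with labels on the reacting atoms, is `C[c:7]1[n:3][cH:6][cH:1][n:10][n:8]1.[CH2:9]=[CH2:4]>>C[C@:7]12[N:3]=[CH:6][C@H:1]([N:10]=[N:8]1)[CH2:4][CH2:9]2`. The step drawn here, read from left to right, is a Diels-Alder reaction of an azine with an alkene. As drawn, C7-C9 and C1-C4 form, C9-C4 drops to a single bond, and N8-N10 and N3-C6 rise to double bonds.

From these structures a forecaster reasoned that the three ring nitrogens would pull electron density out of the ring and lower the barrier. It reasoned that ethylene would be a poor partner with no donor group, and that the barrier would remain a serious one. The methyl group on C7 was thought to add a further cost. The forecaster expected that methyl group to hinder the approach of C9, so C1-C4 should change before C7-C9. It argued that ethylene would offer no electronic preference of its own, so the step should stay in one stage. The forecaster reasoned that gaining two sigma bonds for two pi bonds would make the step strongly exothermic, and that the transition state should be central.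

Now the calculation. Throughout, energies are given in electronic energy at B3LYP-D3(BJ)/def2-SVP in the gas phase, unless something else is named, and a barrier is counted from the complex of the two partners. Likewise, by bond order is meant the Wiberg bond order in the IAO basis. Attention goes to C7-C9 and C1-C4 on the climb: at 26% of the stretch of the path in which the bonds change the electronic energy at B3LYP-D3(BJ)/def2-SVP in the gas phase is 14.0 kcal/mol above the complex of the two partners, with C7-C9 at 2.40 Å (bond order 0.14), C1-C4 at 2.39 Å (0.14).

Where does the transition state lie? The transition state comes at 53% of the stretch of the path in which the bonds change. For its place by bond order, the blind forecast that the transition state would be central holds: the two forming bonds have made 41% of their change in bond order at the transition state, on average: by that measure (under 40% early, over 60% late) it is central; where it lies on the way, in per cent of the stretch, is another measure. The climb to this saddle comes out as a barrier in electronic energy above the complex of the two partners at ωB97M-V/def2-TZVP//B3LYP-D3(BJ)/def2-SVP in the gas phase that comes to 21.7 kcal/mol, beside a barrier in electronic energy above the complex of the two partners at B3LYP-D3(BJ)/def2-SVP in the gas phase that comes to 19.7 kcal/mol. The blind forecast of 27.0 kcal/mol for the barrier in electronic energy above the complex of the two partners at B3LYP-D3(BJ)/def2-SVP in the gas phase was 7.3 kcal/mol too high.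

Do C7-C9 and C1-C4 change together or one after the other? The blind forecast that C1-C4 would change before C7-C9 along the path does not hold: along the path C1-C4 and C7-C9 change together. C7-C9 is half changed at 59% of the stretch of the path in which the bonds change, and C1-C4 is half changed at 58% of that stretch. As for the form of the path, the blind forecast that the path would run in one stage holds: along the path the bonds change in one stage.

Beyond the saddle, attention returns to C7-C9 and C1-C4: at 74% of the stretch of the path in which the bonds change the electronic energy at B3LYP-D3(BJ)/def2-SVP in the gas phase is 12.2 kcal/mol above the complex of the two partners, with C7-C9 at 1.93 Å (bond order 0.67), C1-C4 at 1.90 Å (0.70). At 74% of that stretch the path is not yet at its end: the energy there lies 24.7 kcal/mol above the minimum at the product end of the path. The calculation gives a -12.5 kcal/mol reaction energy in electronic energy between the minima at the two ends of the path at B3LYP-D3(BJ)/def2-SVP in the gas phase.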